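Which bonds have to be made and broken in `Clc1ccc([C:5]#[N+:9][S-:7])cc1.Br[C:3]#[CH:4]>>Clc1ccc(-[c:5]2[n:9][s:7][c:3](Br)[cH:4]2)cc1`? No pair of bonded atoms comes apart, and the new bonds are C5-C4 and S7-C3, each joining one reactant to the other.

The step drawn here, read from left to right, is a 1,3-dipolar cycloaddition of a nitrile sulfide to an alkyne.

What are the two reactants? The nitrile sulfide is `[S-:7][N+:9]#[C:5]c1ccc(Cl)cc1`, with a chain of three atoms at its reacting end: C5 is triply bonded to N9, and N9 is singly bonded to S7. N9 carries the formal positive charge and S7 the formal negative charge. The alkyne is `[CH:4]#[C:3]Br`, with its triple bond between C3 and C4.

What sits at the reacting atoms? C5 bears a para-chlorophenyl ring. On the alkyne, C3 bears the bromine and C4 the hydrogen.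

Which end of the alkyne meets which end of the chain? The alkyne carbon with the hydrogen meets the carbon with the aryl ring, and the alkyne carbon with the bromine meets the sulfur.

What stands on the product side? One molecule, `Clc1ccc(-[c:5]2[cH:4][c:3](Br)[s:7][n:9]2)cc1`, an isothiazole with a five-membered ring. In ring order its atoms are C5, N9, S7, C3 and C4. C5-N9 and C4-C3, triple as drawn on the reactant side, are ring bonds on the product side, and the formal charges are gone.

Energies, geometries and harmonic frequencies alike come from B3LYP-D3(BJ)/def2-SVP, gas phase; both reaction energies are differences between the separate, relaxed molecules of the two sides, product side less reactant side; throughout this class two molecules become one; free energies are for ideal gases at 298.15 K, each species at 1 atm.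

This step has an electronic reaction energy of -84.6 kcal/mol; in free energy it stands at -69.0 kcal/mol: a correction of +15.6 kcal/mol.

The entropy term alone comes to +13.0 kcal/mol: the product is one molecule where two moved and turned freely, and that motion is now vibration; the remaining +2.6 kcal/mol of the correction comes from zero-point energy and thermal enthalpy.

Taking every class together, over 22,021 computed steps in which two molecules become one, none larger than 28 non-hydrogen atoms, the median correction is +18.1 kcal/mol, four in five from +16.1 kcal/mol to +19.7 kcal/mol; so a step of no known class is estimated by its electronic reaction energy plus 18.1 kcal/mol, with 2.0 kcal/mol as the margin. The margin is too narrow for some kinds of joining, though, whose correction is only about 15 kcal/mol.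

Set apart as this class, 396 counted steps show a median correction of +17.4 kcal/mol, with +15.9 kcal/mol to +19.4 kcal/mol for four in five; this step's own correction lies under that range.

The reaction energy in free energy of a further step of this class is estimated by its electronic reaction energy plus 17.4 kcal/mol, the margin being 2.0 kcal/mol (how far that range reaches from its median); what the margin covers is the correction's spread, not the error of a reaction energy.

For this step the count of molecules alone leads to -66.5 kcal/mol, the calculation to -69.0 kcal/mol: a gap of 2.5 kcal/mol, outside the count's margin of 2.0 kcal/mol.

By the class's rule the estimate is -84.6 kcal/mol plus 17.4 kcal/mol, or -67.2 kcal/mol: a gap of 1.8 kcal/mol to the computed -69.0 kcal/mol, inside that rule's margin of 2.0 kcal/mol; the nearer estimate is the class's; since the class's margin is the longer side of the class's range, a step beyond the end nearer the median can still lie inside that margin.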